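`O=[C:6]1[O:4][C@H:3]2[CH:1]=[CH:5][C@:2]1(C(F)(F)F)[C:11](Br)=[CH:9]2>>O=[C:6]=[O:4].FC(F)(F)[c:2]1[cH:5][cH:1][cH:3][cH:9][c:11]1Br`

`O=[C:6]1[O:4][C@@H:3]2[CH:1]=[CH:5][C@@:2]1(Cl)[C:11](Br)=[CH:9]2>>O=[C:6]=[O:4].Cl[c:2]1[cH:5][cH:1][cH:3][cH:9][c:11]1Br`

Taken from left to right as drawn, the one reaction is a retro-Diels-Alder loss of carbon dioxide from the bicyclic adduct of a 2-pyrone and an alkyne and so is the other.

One swap, nothing else: the trifluoromethyl member has a trifluoromethyl group on C2 where the chloro member has a chlorine atom. Left-hand side of each: a single molecule, the bicyclic adduct, with bridgeheads C2 and C3 linked by three two-atom bridges: C6 and O4, C5 and C1, C11 and C9. C6 carries a carbonyl oxygen; C5 and C1 are joined by a double bond, and so are C11 and C9. Right-hand side of each: two molecules, carbon dioxide, built from C6, O4 and the carbonyl oxygen, and a benzene ring made of C2, C5, C1, C3, C9 and C11, with bromine on C11. Same bond changes in both members: C2-C6 breaks and C3-O4 breaks, while O4-C6 rises to a double bond. No link appears between atoms that were unconnected on the left. The changed group sits on C2 on both sides. On the left, that is an atom whose bond breaks, the C2 end of C2-C6; from C3-O4 it is further off, at the opposite bridgehead. On the right, it is a ring substituent on C2, next to C11.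

For both members the reaction energy is taken between the separate, relaxed molecules of the two sides, right-hand side less left-hand side; reaction energies are ranked with their signs, the more negative being the lower, and not ranked at 1.0 kcal/mol or less apart; the structures of reactants and products were optimised once, in the gas phase, and both media use them; the four reaction energies are electronic energies, computed at B3LYP-D3(BJ)/def2-SVP.

In the gas phase the reaction energy of the trifluoromethyl member is -51.0 kcal/mol and that of the chloro member -53.3 kcal/mol, so that the chloro member lies 2.3 kcal/mol lower.

The trifluoromethyl member has a reaction energy of -49.6 kcal/mol in a conductor-like polarizable continuum model of toluene, the chloro member one of -51.7 kcal/mol; the difference comes to 2.1 kcal/mol, and the lower value belongs to the chloro member.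

On paper, the chloro member's reaction forwards and the trifluoromethyl member's backwards add up to an exchange, whose energy is the chloro member's reaction energy less the trifluoromethyl member's.

As the medium changes, the trifluoromethyl member's reaction energy shifts by +1.4 kcal/mol, the chloro member's by +1.6 kcal/mol; the difference between the two changes by 0.2 kcal/mol, from -2.3 kcal/mol to -2.1 kcal/mol.

The count for this class covers 326 pairs built from 245 reactions: this change of medium shifts a reaction energy by 1.6 kcal/mol and the difference within a pair by 0.1 kcal/mol, median sizes; in eight pairs out of ten the difference changes by at most 0.3 kcal/mol; a lower member is named in the gas phase in 247 pairs; in the conductor-like model of toluene that member stays lower in 239, gives way in none, and the call is too close in 8; this pair is part of that count.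

Looking ahead to the next pair of this class, the difference in the gas phase is kept as the estimate in the conductor-like model of toluene, with 0.3 kcal/mol either way covering eight cases out of ten; the lower member stays the lower in 239 of 247 pairs that can be ranked; the 0.1 kcal/mol of a difference compares with 1.6 kcal/mol for a reaction energy on its own: at least double; the 0.3 kcal/mol reflects how the differences scatter, not how accurate the continuum model is.

This pair: a change of 0.2 kcal/mol in the difference, within the 0.3 kcal/mol that covers eight pairs in ten; the chloro member stays the lower member, in the gas phase and in the conductor-like model of toluene.

How often such an estimate holds was counted on some computed cases of the class; for further cases it may hold less often.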